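`C/[N+:3]([O-:4])=[CH:5]/C1CC1.C1CC1[C:1]#[CH:7]`

The ring of atoms in which the bonds change has five members, C1, C7, O4, N3 and C5, and it is assembled from two molecules: `C/[N+:3]([O-:4])=[CH:5]/C1CC1.C1CC1[C:1]#[CH:7]>>C[N:3]1[O:4][CH:7]=[C:1](C2CC2)[C@@H:5]1C1CC1`. One partner contributes a chain of three atoms, O4, N3 and C5. N3 carries a formal positive charge and a methyl group, O4 carries a formal negative charge and is bonded to N3 alone, and N3 is double-bonded to C5, which bears one hydrogen and a cyclopropyl group. The other partner holds the triple bond C1-C7, with a cyclopropyl group on C1 and one hydrogen on C7. Two bonds form between the partners: C5 joins C1 in the new bond C5-C1, and O4 joins C7 in the new bond O4-C7. In the same step C5-N3 drops to a single bond and C1-C7 drops to a double bond. The product is a neutral five-membered ring, in which C5 is now a saturated carbon drawn with a defined configuration. This reaction's class has a card (a summary in numbers, counted over reactions of one class), which rests on 43 reactions of our own computing; each is, as drawn, a 1,3-dipolar cycloaddition of a nitrone to an alkyne; they all pair a nitrone with a terminal alkyne; where a reaction has more than one path, the card counts the one that bonds the substituted carbon of the alkyne to the carbon end of the dipole. The card's members are told apart by the group on the nitrone's carbon and the group on the triple bond; no other drawn feature differs among them. At ωB97M-V/def2-TZVP//B3LYP-D3(BJ)/def2-SVP in the gas phase, all energies are electronic; a barrier counts from the separated molecules. From 7.8 kcal/mol to 16.5 kcal/mol run the middle eight tenths of the card's barriers; the median of all is 9.8 kcal/mol. For a member left out, the estimate by the others' median lies 2.6 kcal/mol from its calculated barrier on the mean; it comes within two kcal/mol for 53% of the members. The card's estimate for this reaction, made without it, comes to 9.6 kcal/mol. This reaction's barrier from the calculation itself is 15.3 kcal/mol. This barrier lies inside the span in which eight of ten of the card's barriers lie. The estimate is 5.7 kcal/mol too low; this miss is larger than the card's mean error, 2.6 kcal/mol. At the saddle point, C5-C1 spans 2.22 Å to 2.32 Å over the card's middle eight tenths, is estimated at 2.25 Å and calculated at 2.22 Å; O4-C7 spans 1.95 Å to 2.09 Å over the card's middle eight tenths, is estimated at 2.02 Å and calculated at 2.07 Å.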